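What sits on the reacting atoms can be read from the drawing: `C1CC(C(C2CCC2)[S@@H+:9][SiH2-:5])C1>>C1CC(C(C2CCC2)[S:9][SiH3:5])C1`.

The step drawn here, read from left to right, is a shift of a hydrogen from sulfur to silicon in the Lewis adduct of a silylene with a single thiol molecule, the second half of the insertion into the S-H bond, computed in the gas phase.

Which groups does S9 carry in the reactant, `C1CC(C(C2CCC2)[S@@H+:9][SiH2-:5])C1`? S9 bears a positive formal charge and has three partners: Si5, H9 and a carbon. That carbon holds one hydrogen and two cyclobutyl groups.

And what does Si5 carry? It bears a negative formal charge and, besides S9, holds two hydrogens.

What are the cyclobutyl groups as drawn? Each is a saturated ring of four carbons, joined through one of those carbons to the carbon on sulfur.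

Which bonds change? Si5-H9 forms and S9-H9 breaks.

What stands at these atoms in the product, `C1CC(C(C2CCC2)[S:9][SiH3:5])C1`? Si5 is neutral and holds three hydrogens, the former H9 among them. S9 is neutral as well, with two partners: Si5 and the carbon that bears the cyclobutyl groups.

The zero of every barrier is the reactant at its lowest located minimum; every barrier here is an electronic energy at B3LYP-D3(BJ)/def2-SVP; the structures are the gas-phase ones throughout, and a solvent model is laid on them in single-point calculations. From the gas phase to a conductor-like polarizable continuum model of toluene this step's barrier goes from 16.1 kcal/mol to 18.5 kcal/mol, a shift of +2.4 kcal/mol with the change of medium. Among the steps counted for the class, 141 in all, the same change of medium shifts the barrier by +2.0 kcal/mol in the median, and by +1.5 kcal/mol to +2.4 kcal/mol in eight of ten; this step is one of the counted; it lies at the upper edge of that span. Where a further step of this class comes in, the barrier in the gas phase plus 2.0 kcal/mol serves as the estimate of the one in the conductor-like model of toluene, plus or minus 0.5 kcal/mol, the farthest that the span runs from its median; the margin is on the shift alone, not on how true the continuum model is. This step's barrier by the rule is 16.1 kcal/mol plus 2.0 kcal/mol, which is 18.1 kcal/mol, while the conductor-like model of toluene gives 18.5 kcal/mol; the gap, 0.4 kcal/mol, lies inside the margin; the barrier in the gas phase, left as it is, lies 2.4 kcal/mol from the value computed in the conductor-like model of toluene.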